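`N#Cc1cccc([C@@H:2]2[CH:9]=[CH:3][O:1]2)c1`

What has to be made and broken among the bonds O1-C2, O1-C3, C9-C2 and C3-C9 in the step `N#Cc1cccc([C@@H:2]2[CH:9]=[CH:3][O:1]2)c1>>N#Cc1cccc(/[CH:2]=[CH:9]\[CH:3]=[O:1])c1`? O1-C2 breaks, and the four-membered ring of O1, C2, C9 and C3 opens. O1-C3 rises to a double bond, C9-C2 rises to a double bond, and C3-C9 drops to a single bond. The benzene ring on C2 and its cyano group stay as drawn, and the product is drawn with that ring and C3 on the same side of the C9-C2 double bond.

As drawn, from left to right, this step is a four-electron ring opening of a 2H-oxete.

A careful reader asks three things of such a step. How high is its barrier? How much of that number belongs to the level at which it is taken? And what separates the two ends of the step at each level?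

The source of the structures has to be known as well. The saddle point and the minima on both sides were optimised at B3LYP-D3(BJ)/def2-SVP, and every other level named here is a single point on those geometries. For the energies, unless something else is named, an energy here is an electronic energy at B3LYP-D3(BJ)/def2-SVP in the gas phase, and a barrier is counted from the reactant at its lowest located minimum.

The calculation starts from a barrier in electronic energy above the reactant at its lowest located minimum at B3LYP-D3(BJ)/def2-SVP in the gas phase that comes to 24.9 kcal/mol. What do the single points say? The first brings a barrier in electronic energy above the reactant at its lowest located minimum at M06-2X/6-311+G(d,p)//B3LYP-D3(BJ)/def2-SVP in the gas phase that comes to 32.6 kcal/mol. With another basis set comes a barrier in electronic energy above the reactant at its lowest located minimum at M06-2X/def2-TZVP//B3LYP-D3(BJ)/def2-SVP in the gas phase that comes to 32.9 kcal/mol. The remaining level, with another functional, supplies a barrier in electronic energy above the reactant at its lowest located minimum at PBE0-D3(BJ)/def2-TZVP//B3LYP-D3(BJ)/def2-SVP in the gas phase that comes to 28.0 kcal/mol.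

Now the two ends of the step, taken as separate molecules. The opening of the ring starts out with a -30.1 kcal/mol reaction energy in electronic energy between the separate, relaxed molecules of the two sides at B3LYP-D3(BJ)/def2-SVP in the gas phase. The first single point assigns it a -22.6 kcal/mol reaction energy in electronic energy between the separate, relaxed molecules of the two sides at M06-2X/6-311+G(d,p)//B3LYP-D3(BJ)/def2-SVP in the gas phase. Its companion with the other basis set assigns a -21.9 kcal/mol reaction energy in electronic energy between the separate, relaxed molecules of the two sides at M06-2X/def2-TZVP//B3LYP-D3(BJ)/def2-SVP in the gas phase. The remaining level gives the step a -23.6 kcal/mol reaction energy in electronic energy between the separate, relaxed molecules of the two sides at PBE0-D3(BJ)/def2-TZVP//B3LYP-D3(BJ)/def2-SVP in the gas phase.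

How far, then, does each barrier stand from the one at the geometry's own level? Taking the levels in the same order, in electronic energy in the gas phase, the change from B3LYP-D3(BJ)/def2-SVP to M06-2X/6-311+G(d,p)//B3LYP-D3(BJ)/def2-SVP raises the barrier, counted from the reactant at its lowest located minimum, by 7.7 kcal/mol. Next, in electronic energy in the gas phase, the change from B3LYP-D3(BJ)/def2-SVP to M06-2X/def2-TZVP//B3LYP-D3(BJ)/def2-SVP raises the barrier, counted from the reactant at its lowest located minimum, by 8.0 kcal/mol. Finally, in electronic energy in the gas phase, the change from B3LYP-D3(BJ)/def2-SVP to PBE0-D3(BJ)/def2-TZVP//B3LYP-D3(BJ)/def2-SVP raises the barrier, counted from the reactant at its lowest located minimum, by 3.1 kcal/mol.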